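`C[C:1]1=[C:3](c2ccc(F)cc2)[CH2:7][N:4]=[N:9][CH2:8]1`

One group changes and nothing else. C3 carries a 4-fluorophenyl group in `C[C:1]1=[C:3](c2ccc(F)cc2)[CH2:7][N:4]=[N:9][CH2:8]1` and a fluoro group in `C[C:1]1=[C:3](F)[CH2:7][N:4]=[N:9][CH2:8]1`. I read the ring atom by atom. C1 and C3 share a double bond. C3 is joined to C7, C7 to N4, N4 to N9 by a double bond, N9 to C8, and C8 back to C1. Six atoms in the ring.

I write the reaction out for the 4-fluorophenyl member: `C[C:1]1=[C:3](c2ccc(F)cc2)[CH2:7][N:4]=[N:9][CH2:8]1>>C[C:1]([C:3](c1ccc(F)cc1)=[CH2:7])=[CH2:8].[N:4]#[N:9]`. The fluoro member has the same bond changes on the same labels. C7-N4 and C8-N9 break. C7-C3 rises to a double bond, C1-C8 rises to a double bond, and C3-C1 drops to a single bond. N4 and N9 leave as `N#N`. So the group sits on an atom whose own bonds change, and C7 is its direct neighbour. C8 lies on the other side of C1.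

That gives me my questions. How high is the barrier in each member? Does the change reach C7-N4? Does it reach C8-N9, across the ring? Where does each step end?

Energies now. The level is ωB97M-V/def2-TZVP//B3LYP-D3(BJ)/def2-SVP in the gas phase and the energies are given in electronic energy, unless something else is named; a barrier is counted from the reactant at its lowest located minimum. In the calculation, going from the fluoro member to the 4-fluorophenyl member raises the barrier in electronic energy above the reactant at its lowest located minimum at ωB97M-V/def2-TZVP//B3LYP-D3(BJ)/def2-SVP in the gas phase by 1.1 kcal/mol, from 13.7 kcal/mol to 14.8 kcal/mol.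

I turn to the two transition states. Bond orders are Wiberg bond orders in the IAO basis, at B3LYP-D3(BJ)/def2-SVP. C7 is bonded to C3. The next bond to ask about is C7-N4. C7-N4 at the transition state of the 4-fluorophenyl member, 1.80 Å, is shorter than that bond at the transition state of the fluoro member, 1.88 Å. Then C8-N9, the breaking bond on the other side of the ring. C8-N9 at the transition state of the fluoro member, 1.80 Å, is shorter than that bond at the transition state of the 4-fluorophenyl member, 1.89 Å.

I now set the two bonds side by side within each member, beginning with the 4-fluorophenyl one. C8-N9 at the transition state of the 4-fluorophenyl member, 1.89 Å, is longer than C7-N4, 1.80 Å. I do the same for the fluoro member. C7-N4 at the transition state of the fluoro member, 1.88 Å, is longer than C8-N9, 1.80 Å, and at the transition state of the fluoro member, C7-N4 and C8-N9 are about equally far along.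

How evenly do the bonds change across the pair? The two members are about the same in the mean share of their change in bond order that the two breaking bonds have made and the synchronicity, all at the transition state.

Now the end of the step, the open chain plus the departed nitrogen molecule. From the calculation, the reaction energy in electronic energy between the separate, relaxed molecules of the two sides at ωB97M-V/def2-TZVP//B3LYP-D3(BJ)/def2-SVP in the gas phase for the fluoro member, -38.9 kcal/mol, is lower than that for the 4-fluorophenyl member, -34.8 kcal/mol.

I return to the barriers once more, and the calculation has a second pair: the barrier in electronic energy above the reactant at its lowest located minimum at B3LYP-D3(BJ)/def2-SVP in the gas phase for the fluoro member, 10.7 kcal/mol, is lower than that for the 4-fluorophenyl member, 11.8 kcal/mol.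

Does the C8-N9 distance at the transition state go along with the barrier in this pair?

In this pair the lower barrier in electronic energy above the reactant at its lowest located minimum at ωB97M-V/def2-TZVP//B3LYP-D3(BJ)/def2-SVP in the gas phase goes with the shorter C8-N9 distance at the transition state.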